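What could a forecaster see before any calculation? It had the structures on both sides of the arrow, the bonds that change, the level and the medium. It had no energy, no length and no charge. The step as drawn is `COC(=O)C[C:1](CC(=O)OC)=[O+:8][O-:4]>>COC(=O)C[C:1]1(CC(=O)OC)[O:8][O:4]1`. The step drawn here, read from left to right, is a closure of a carbonyl oxide to a dioxirane.

On the left, C1 carries two methylene groups, and each of these bears a methyl ester. C1 is double-bonded to O8, which has the formal positive charge, and O8 is bonded to O4, which has the formal negative charge. On the right, C1, O8 and O4 make a three-membered ring. C1-O4 forms, and this is the one new bond of the step. C1-O8 drops to a single bond. Nothing breaks, and the oxygen-oxygen link is drawn as a single bond on both sides.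

What can be reasoned from these drawings alone? From the structures one would expect O4 to swing in on C1 while the angle at O8 bends closed. The forecaster reasoned that this bending and the change from the open, partly zwitterionic form to the small ring should be the work of the step. The forecaster argued that O4 should already be nucleophilic and C1 electrophilic in the open form, so the barrier should stay below what breaking a bond would need. The forecaster thought the two methylene groups would neither donate strongly nor stabilise a carbocation-like form at C1. Their inductive withdrawal should make the open form a bit less stabilised, and that should lower the closure barrier slightly against a simple dialkyl case. From this the forecaster guessed a figure for the barrier. The forming bond at the transition state should be longer than in the product and shorter than the open separation, and the forecaster guessed a distance between these. The forecaster judged that the geometric and electronic changes should be about equally far along at that point, so the transition state should be central.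

The first thing to ask of the calculation is how high the barrier stands. Unless something else is named, an energy here is a free energy (harmonic, 1 M) at ωB97M-V/def2-TZVP on geometries from B3LYP-D3(BJ)/def2-SVP in the gas phase, and a barrier is counted from the reactant at its lowest located minimum. Does the height hang on one functional? Keeping the structures of the saddle point and of the minima on both sides as B3LYP-D3(BJ)/def2-SVP gave them, the barrier in free energy (harmonic, 1 M) above the reactant at its lowest located minimum in the gas phase is 24.3 kcal/mol at B3LYP-D3(BJ)/def2-SVP, 24.8 kcal/mol at M06-2X/6-311+G(d,p), 24.7 kcal/mol at M06-2X/6-31G(d), 24.1 kcal/mol at ωB97X-D/def2-TZVP and 22.1 kcal/mol at ωB97M-V/def2-TZVP. The blind forecast of 18.0 kcal/mol for the barrier in free energy (harmonic, 1 M) above the reactant at its lowest located minimum at ωB97M-V/def2-TZVP//B3LYP-D3(BJ)/def2-SVP in the gas phase lies 4.1 kcal/mol under the calculated value.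

Does a continuum medium move it? Going from the gas phase to the SMD (solvation model based on density) continuum model of acetonitrile at B3LYP-D3(BJ)/def2-SVP, in electronic energy, moves the barrier, counted from the reactant at its lowest located minimum, by 0.4 kcal/mol, which counts as about the same. For the second solvent, going from the gas phase to the SMD (solvation model based on density) continuum model of toluene at B3LYP-D3(BJ)/def2-SVP, in electronic energy, moves the barrier, counted from the reactant at its lowest located minimum, by 0.3 kcal/mol, which counts as about the same. What stands at the far end of the path? The balance of the step is a reaction energy in free energy (harmonic, 1 M) between the separate, relaxed molecules of the two sides at ωB97M-V/def2-TZVP//B3LYP-D3(BJ)/def2-SVP in the gas phase that comes to -22.6 kcal/mol. Is there a resting point on the way there? Along the path the bonds change in one stage.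

Now the geometry, where two distances frame the question. The closed ring has C1-O4 at 1.39 Å at the product end of the path. The structure at the top of the barrier has C1-O4 at 2.01 Å at the transition state. The forecast of 1.95 Å for C1-O4 is 0.06 Å shorter than the calculated value and counts as a hit.

A distance says nothing directly about the electrons, and these need their own measures. Charges are IAO charges and bond orders are Wiberg bond orders in the IAO basis, at B3LYP-D3(BJ)/def2-SVP. The central carbon starts with a charge of 0.31 e on C1 at the reactant end of the path and reaches a charge of 0.44 e on C1 at the transition state. The terminal oxygen starts with a charge of -0.45 e on O4 at the reactant end of the path and reaches a charge of -0.43 e on O4 at the transition state. The two carbon-oxygen bonds at the centre of the change show a bond order of 0.38 for C1-O4 and a bond order of 1.35 for C1-O8. What remains to be known is the position of the saddle point along the path. C1-O4 has covered 11% of the way to its product bond order. The blind forecast that the transition state would be central does not hold: this is an early transition state.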